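`[CH2:8]=[NH+:2][CH2-:6].COC(=O)O[CH:9]=[CH2:3]>>COC(=O)O[C@H:9]1[CH2:6][NH:2][CH2:8][CH2:3]1`

`[CH2:8]=[NH+:2][CH2-:6].CC(C)(C)[CH:9]=[CH2:3]>>CC(C)(C)[C@H:9]1[CH2:6][NH:2][CH2:8][CH2:3]1`

Taken from left to right as drawn, each of the two reactions is a 1,3-dipolar cycloaddition of an azomethine ylide to an alkene.

One change between the two: the group on C9. The methoxycarbonyloxy member has a methoxycarbonyloxy group there, joined to C9 through an oxygen; the tert-butyl member has a tert-butyl group, joined to C9 through a carbon that bears three methyl groups.

Left-hand side, in each member: two molecules. One is the azomethine ylide, a chain C8, N2, C6 with a double bond C8-N2, a formal plus charge on N2 and a formal minus charge on C6. The other is the alkene, with its double bond C3-C9. Right-hand side, in each member: one molecule, a five-membered ring running C9, C6, N2, C8, C3 and back to C9, with no formal charges.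

New on the right: C8-C3 and C6-C9, two bonds that each join an end of the ylide chain to an alkene carbon. Gone from the left: both double bonds, as C8-N2 drops to a single bond and C3-C9 drops to a single bond.

The changed group sits directly on C9, an atom whose bonds change, on both sides: on the left C9 is an alkene carbon, on the right a ring carbon bonded to C3 and C6.

Two reaction energies within 1.0 kcal/mol of each other are too close to call; otherwise the more negative one is named as the lower; the structures of reactants and products were optimised once, at B3LYP-D3(BJ)/def2-SVP, and both levels use them; both reaction energies are defined alike: the difference between the separate, relaxed molecules of the two sides, with the left-hand side subtracted; what is compared throughout is the electronic reaction energy in the gas phase.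

The reaction energies at B3LYP-D3(BJ)/def2-SVP are -68.2 kcal/mol (the methoxycarbonyloxy member) and -65.5 kcal/mol (the tert-butyl member); the two differ by 2.7 kcal/mol, with the methoxycarbonyloxy member the lower.

At ωB97M-V/def2-TZVP, -74.3 kcal/mol is computed as the reaction energy of the methoxycarbonyloxy member, -72.1 kcal/mol as that of the tert-butyl member; the two differ by 2.2 kcal/mol, with the methoxycarbonyloxy member the lower.

Run the tert-butyl member's reaction forwards and the methoxycarbonyloxy member's backwards, on paper: the energy of that exchange is the tert-butyl member's reaction energy less the methoxycarbonyloxy member's.

From B3LYP-D3(BJ)/def2-SVP to ωB97M-V/def2-TZVP, -6.1 kcal/mol is the shift of the methoxycarbonyloxy member's reaction energy and -6.6 kcal/mol that of the tert-butyl member's; the difference reads +2.7 kcal/mol at B3LYP-D3(BJ)/def2-SVP and +2.2 kcal/mol at ωB97M-V/def2-TZVP and so changes by 0.5 kcal/mol.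

For this class the count runs over 603 pairs, which draw on 487 reactions: signs aside, the median is 6.5 kcal/mol for a reaction energy's shift and 0.8 kcal/mol for a difference's change, and 1.4 kcal/mol bounds the change in eight pairs out of ten; of 488 pairs with a lower member at B3LYP-D3(BJ)/def2-SVP, that member is still the lower at ωB97M-V/def2-TZVP in 442, the other one in 2, and the call is too close in 44; this pair was itself counted for the class.

For a pair of the class that was not counted, take the difference at ωB97M-V/def2-TZVP to be its value at B3LYP-D3(BJ)/def2-SVP: within 1.4 kcal/mol of that value eight times out of ten; the ranking is kept in 442 of 488 ranked pairs; one reaction energy alone shifts by 6.5 kcal/mol in the median, at least double the 0.8 kcal/mol of a difference; the counts compare one setting with the other and give no verdict on either level.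

The rule, applied to this pair, misses by 0.5 kcal/mol, within the 1.4 kcal/mol allowed; at B3LYP-D3(BJ)/def2-SVP as at ωB97M-V/def2-TZVP, the lower reaction energy belongs to the methoxycarbonyloxy member.

How often such an estimate holds was counted on some computed cases of the class; for further cases it may hold less often.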